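Both reactions start from the same ketene, `[O:5]=[C:8]=[CH:6][C:10](=[O:4])c1ccoc1`, in which O4 stands on C10 together with the furan ring, while the ketene carbon C8 carries O5. The hydrogen member pairs it with `C=O`, as drawn in `c1cc([C:10]([CH:6]=[C:8]=[O:5])=[O:4])co1.[CH2:2]=[O:7]>>c1cc([C:10]2=[CH:6][C:8](=[O:5])[O:7][CH2:2][O:4]2)co1`. The trifluoromethyl member pairs it with `[O:7]=[CH:2]C(F)(F)F`. The group that varies sits directly on C2, the carbonyl carbon of the aldehyde partner, and C2 is itself an atom that gains a bond: O4-C2 forms there. O7 is bonded to C2 and carries the other new bond, C8-O7. A ring closes through O4, C10, C6, C8, O7 and C2. In the drawn product C10-C6 rises to a double bond, and O4-C10, C6-C8 and C2-O7 each drop to a single bond.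

The forecaster reasoned that the trifluoromethyl group would pull electron density hard from C2 and from O7. C2 should then be far more electrophilic, and the O4-C2 interaction should be much more favourable. The weaker lone-pair donation from O7 to C8 should cost something. The forecaster expected the gain at C2 to outweigh that loss. It expected the trifluoromethyl member to have the lower barrier, and it guessed a figure for the gap between the two.

Unless something else is named, an energy here is an electronic energy at ωB97M-V/def2-TZVP on geometries from B3LYP-D3(BJ)/def2-SVP in the gas phase, and a barrier is counted from the separated molecules. In the calculation, the barrier in electronic energy above the separated molecules at ωB97M-V/def2-TZVP//B3LYP-D3(BJ)/def2-SVP in the gas phase of the trifluoromethyl member lies 2.1 kcal/mol below that of the hydrogen member. The blind forecast that the trifluoromethyl member would have the lower barrier holds: the barrier in electronic energy above the separated molecules at ωB97M-V/def2-TZVP//B3LYP-D3(BJ)/def2-SVP in the gas phase for the trifluoromethyl member, 0.7 kcal/mol, is lower than that for the hydrogen member, 2.8 kcal/mol. On the size of the gap, the blind forecast of 2.0 kcal/mol for the gap by which the trifluoromethyl member would lie below the other, both barriers taken in electronic energy above the separated molecules at ωB97M-V/def2-TZVP//B3LYP-D3(BJ)/def2-SVP in the gas phase, came out 0.1 kcal/mol too small, which counts as a hit.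

What remains to be examined is how the two saddle points are built. Bond orders are Wiberg bond orders in the IAO basis, at B3LYP-D3(BJ)/def2-SVP. The group stands on C2. The bond to ask about next is O4-C2, the one that closes on that carbon. For this bond, O4-C2 at the transition state of the trifluoromethyl member, 1.99 Å, is shorter than that bond at the transition state of the hydrogen member, 2.20 Å. Read by bond order, the share of its change in bond order that O4-C2 has made at the transition state of the trifluoromethyl member, 26%, is larger than that at the transition state of the hydrogen member, 15%. The other new bond comes next. In its distance, C8-O7 at the transition state of the trifluoromethyl member, 2.15 Å, is shorter than that bond at the transition state of the hydrogen member, 2.20 Å. In bond order, the share of its change in bond order that C8-O7 has made at the transition state of the hydrogen member, 15%, and that at the transition state of the trifluoromethyl member, 17%, are about the same.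

Each member can also be read on its own. Within the hydrogen member, O4-C2 at the transition state of the hydrogen member, 2.20 Å, and C8-O7, 2.20 Å, are about the same, and at the transition state of the hydrogen member, C8-O7 and O4-C2 are about equally far along. Turning to the trifluoromethyl member, O4-C2 at the transition state of the trifluoromethyl member, 1.99 Å, is shorter than C8-O7, 2.15 Å. Along the path, the transition state is early in both members. Where the step ends is a separate matter: the reaction energy in electronic energy between the separate, relaxed molecules of the two sides at ωB97M-V/def2-TZVP//B3LYP-D3(BJ)/def2-SVP in the gas phase for the hydrogen member, -35.3 kcal/mol, is lower than that for the trifluoromethyl member, -33.3 kcal/mol. One further pair of barriers remains: the barrier in electronic energy above the separated molecules at B3LYP-D3(BJ)/def2-SVP in the gas phase for the hydrogen member, -2.6 kcal/mol, is higher than that for the trifluoromethyl member, -6.0 kcal/mol.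

Does the O4-C2 distance at the transition state go along with the barrier here?

In this pair the lower barrier in electronic energy above the separated molecules at ωB97M-V/def2-TZVP//B3LYP-D3(BJ)/def2-SVP in the gas phase goes with the shorter O4-C2 distance at the transition state.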